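Start with the drawing in front of you: `C[N:1](C)[CH2:9][C@H:5](C)[O:7]N>>C[N:1](C)[C@H:5](C)[CH2:9][O:7]N`. What sits on the reacting atoms? N1 is an amine nitrogen bearing two methyl groups, C9 is a methylene carbon, C5 is a stereocentre bearing a methyl group and a hydrogen, and O7 bears an unsubstituted amino group. A carbon-nitrogen bond forms, a carbon-oxygen bond forms, a carbon-nitrogen bond breaks and a carbon-oxygen bond breaks: this step and the other members of its class, steps that start from one molecule, taken from two public data sets and computed anew, share this pattern of bonds. The class takes in which changing bonds share an atom and leaves out all else in a structure; in size the members go up to 10 non-hydrogen atoms.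

What kind of molecule do you have here? You are looking at one open-chain molecule built on a propane skeleton: N1 hangs on the end carbon C9, O7 hangs on the middle carbon C5, and those two carbons are bonded to each other. Which bonds have to change? C9-N1 breaks and C5-O7 breaks. C5-N1 forms and C9-O7 forms. Notice that each of these four bonds joins a carbon to a heteroatom. How are the reacting atoms arranged at the saddle point? They form a ring of four atoms, running C5, N1, C9, O7 and back to C5. And what is new in the product, `C[C@H:5]([CH2:9][O:7]N)[N:1](C)C`? The amine nitrogen N1 now stands on C5, the carbon with the methyl group, and O7 with its amino group now stands on the methylene carbon C9.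

Barriers from the minimum at the reactant end of the path, in electronic energy, in the gas phase, on geometries optimised at B3LYP-D3(BJ)/def2-SVP. From B3LYP/def2-SVP to B3LYP-D3(BJ)/def2-SVP this step's barrier goes from 83.6 kcal/mol to 83.2 kcal/mol: by -0.4 kcal/mol. The class's own record, 107 steps computed alike: a median move of -0.2 kcal/mol, eight of ten from -0.8 kcal/mol to +0.3 kcal/mol: this step lies inside that span. A small median move, -0.2 kcal/mol: the allowance is what to mind; for a next step of this class computed alike, add the class's median to its barrier at B3LYP/def2-SVP and allow 0.6 kcal/mol either way for the barrier at B3LYP-D3(BJ)/def2-SVP: it held in eight of ten or more of these steps. With nothing added this step's barriers at B3LYP/def2-SVP and at B3LYP-D3(BJ)/def2-SVP lie 0.4 kcal/mol apart; adding the median gives 83.4 kcal/mol and leaves 0.2 kcal/mol: within the allowance. The 107 steps counted include this step.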